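`COC(=O)Oc1cccc([C:4]#[N+:9][S-:1])c1.Cl[C:2]#[CH:5]`

I start with the bonds. C4-C2 has to form, and S1-C5 has to form, in `COC(=O)Oc1cccc([C:4]#[N+:9][S-:1])c1.Cl[C:2]#[CH:5]>>COC(=O)Oc1cccc(-[c:4]2[n:9][s:1][cH:5][c:2]2Cl)c1`. That makes two new bonds. The step drawn here, read from left to right, is a 1,3-dipolar cycloaddition of a nitrile sulfide to an alkyne.

I read the left side atom by atom. In `COC(=O)Oc1cccc([C:4]#[N+:9][S-:1])c1` the chain runs from the benzene ring to C4, from C4 to N9, and from N9 to S1. C4 and N9 share a triple bond. N9 carries a formal positive charge and S1 a formal negative one. The benzene ring also bears a methyl carbonate group, meta to C4. That group stands unchanged on both sides of the drawing. In `[CH:5]#[C:2]Cl` there are two carbons only. C2 bears the chlorine. C5 bears the hydrogen. C2 and C5 share a triple bond.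

Now the right side. In `COC(=O)Oc1cccc(-[c:4]2[n:9][s:1][cH:5][c:2]2Cl)c1` the atoms S1, N9, C4, C2 and C5 form one ring. The new ring of the product has five members. C4 keeps the benzene ring. C2 keeps the chlorine. C5 keeps the hydrogen and is joined to S1. S1 and N9 stay bonded. The drawing marks no bond as broken. C4-N9 and C2-C5 are triple on the left and ring bonds on the right. Each of the two new bonds closes the same ring. I commit to that reading and move on.

I need my terms next: the level is B3LYP-D3(BJ)/def2-SVP in the gas phase and the energies are given in electronic energy, unless something else is named; a barrier is counted from the complex of the two partners. The bond orders are of Wiberg's kind, in the IAO basis.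

I look at C4 and C2, and at S1 and C5. At 1% of the stretch of the path in which the bonds change the electronic energy at B3LYP-D3(BJ)/def2-SVP in the gas phase is 11.4 kcal/mol above the complex of the two partners, with C4-C2 at 2.71 Å (bond order 0.05), S1-C5 at 2.85 Å (0.08).

Where does the transition state lie? The transition state comes at 23% of the stretch of the path in which the bonds change. How far have the two forming bonds come there? The two forming bonds have made 19% of their change in bond order at the transition state, on average: by that measure (under 40% early, over 60% late) it is early; where it lies on the way, in per cent of the stretch, is another measure. How high is it? The calculation gives a barrier in electronic energy above the complex of the two partners at B3LYP-D3(BJ)/def2-SVP in the gas phase that comes to 16.3 kcal/mol. Right beside it stands a barrier in electronic energy above the complex of the two partners at ωB97M-V/def2-TZVP//B3LYP-D3(BJ)/def2-SVP in the gas phase that comes to 18.4 kcal/mol. The path runs in one stage.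

I go back to C4-C2 and S1-C5. At 76% of the stretch of the path in which the bonds change the electronic energy at B3LYP-D3(BJ)/def2-SVP in the gas phase is 38.9 kcal/mol below the complex of the two partners, with C4-C2 at 1.59 Å (bond order 1.02), S1-C5 at 2.17 Å (0.93). The point at 76% of that stretch is not the path's end: its energy stands 37.1 kcal/mol above the minimum at the product end of the path. I close on a reaction energy in electronic energy between the minima at the two ends of the path at B3LYP-D3(BJ)/def2-SVP in the gas phase that comes to -76.0 kcal/mol. On the same geometries the more reliable ωB97M-V/def2-TZVP gives this step a reaction energy of -84.6 kcal/mol.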